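`C/[N+:9]([O-:6])=[CH:4]/c1ccccc1F.C1[CH:5]=[CH:2]1`

Five atoms carry all the change at the saddle point: C4, N9 and O6 of one molecule, C2 and C5 of the other, closed into a ring of five reacting atoms, in the endo arrangement. The whole step is `C/[N+:9]([O-:6])=[CH:4]/c1ccccc1F.C1[CH:5]=[CH:2]1>>C[N:9]1[O:6][C@@H:2]2C[C@@H:5]2[C@H:4]1c1ccccc1F`.

The first molecule, `C/[N+:9]([O-:6])=[CH:4]/c1ccccc1F`, has a positively charged nitrogen N9 that bears a methyl group, a negatively charged oxygen O6 and a double bond to C4. C4 carries the fluorophenyl group. The other molecule, `C1[CH:5]=[CH:2]1`, is a three-membered carbon ring with its double bond between C5 and C2. Two new bonds are needed. C4-C5 forms and O6-C2 forms. In the drawn product `C[N:9]1[O:6][C@@H:2]2C[C@@H:5]2[C@H:4]1c1ccccc1F` the bond C4-N9 drops to a single bond and C5-C2 drops to a single bond, and the formal charges on N9 and O6 are gone. The small carbon ring stays closed and ends up sharing its C2 and C5 edge with the new heterocycle.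

A chemist who reads a barrier for such a step in a paper reads a barrier at some level of theory. The saddle point and the minima on both sides were optimised at B3LYP-D3(BJ)/def2-SVP; each other level is a single point on those structures. How far does the barrier differ when only the level is exchanged? Which way does each exchange go?

For all energies below, the level is B3LYP-D3(BJ)/def2-SVP in the gas phase and the energies are given in electronic energy, unless something else is named; a barrier is counted from the separated molecules.

The shifts come before the barriers themselves. With the dispersion term removed and the basis set kept, set against B3LYP-D3(BJ)/def2-SVP, B3LYP/def2-SVP//B3LYP-D3(BJ)/def2-SVP raises the barrier, counted from the separated molecules, by 8.3 kcal/mol, both in electronic energy in the gas phase. For the next level, set against B3LYP-D3(BJ)/def2-SVP, B3LYP/6-31G(d)//B3LYP-D3(BJ)/def2-SVP raises the barrier, counted from the separated molecules, by 8.4 kcal/mol, both in electronic energy in the gas phase. Then another pair of functional and basis set: set against B3LYP-D3(BJ)/def2-SVP, PBE0-D3(BJ)/def2-TZVP//B3LYP-D3(BJ)/def2-SVP raises the barrier, counted from the separated molecules, by 2.8 kcal/mol, both in electronic energy in the gas phase. For the remaining level, set against B3LYP-D3(BJ)/def2-SVP, ωB97X-D/6-311+G(d,p)//B3LYP-D3(BJ)/def2-SVP raises the barrier, counted from the separated molecules, by 5.0 kcal/mol, both in electronic energy in the gas phase.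

Now the barriers, in the same order. The geometry's own level gives a barrier in electronic energy above the separated molecules at B3LYP-D3(BJ)/def2-SVP in the gas phase that comes to 5.3 kcal/mol. The single point that comes next yields a barrier in electronic energy above the separated molecules at B3LYP/def2-SVP//B3LYP-D3(BJ)/def2-SVP in the gas phase that comes to 13.6 kcal/mol. Then the calculation has a barrier in electronic energy above the separated molecules at B3LYP/6-31G(d)//B3LYP-D3(BJ)/def2-SVP in the gas phase that comes to 13.7 kcal/mol. After it stands a barrier in electronic energy above the separated molecules at PBE0-D3(BJ)/def2-TZVP//B3LYP-D3(BJ)/def2-SVP in the gas phase that comes to 8.0 kcal/mol. The list of barriers closes with a barrier in electronic energy above the separated molecules at ωB97X-D/6-311+G(d,p)//B3LYP-D3(BJ)/def2-SVP in the gas phase that comes to 10.3 kcal/mol.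

What does the step release once both bonds are made? The geometry's own level finds a reaction energy of -47.7 kcal/mol in electronic energy between the separate, relaxed molecules of the two sides at B3LYP-D3(BJ)/def2-SVP in the gas phase. The two single points that come next give a reaction energy of -41.3 kcal/mol in electronic energy between the separate, relaxed molecules of the two sides at B3LYP/def2-SVP//B3LYP-D3(BJ)/def2-SVP in the gas phase and a reaction energy of -43.0 kcal/mol in electronic energy between the separate, relaxed molecules of the two sides at B3LYP/6-31G(d)//B3LYP-D3(BJ)/def2-SVP in the gas phase. The remaining two levels give a reaction energy of -51.1 kcal/mol in electronic energy between the separate, relaxed molecules of the two sides at PBE0-D3(BJ)/def2-TZVP//B3LYP-D3(BJ)/def2-SVP in the gas phase and a reaction energy of -51.4 kcal/mol in electronic energy between the separate, relaxed molecules of the two sides at ωB97X-D/6-311+G(d,p)//B3LYP-D3(BJ)/def2-SVP in the gas phase.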